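Look at the reactant with me, `C/[C:5](C[C@H:8](N)[CH:4]=O)=[CH:9]\N`, and just read what is attached to what. C8 is a saturated carbon that carries an amino group and the formyl carbon C4. A methylene group links C8 to C5. C5 bears a methyl group and is doubly bonded to C9, and C9 carries the second amino group. Now look at the product, `C[C@:5]1([C@@H:9](N)[CH:4]=O)C[C@@H:8]1N`. What is different? A three-membered ring has appeared, made of C5, the methylene carbon and C8. The formyl group no longer sits on C8 but on C9. So C8-C5 forms, C4-C9 forms, C8-C4 breaks, and C5-C9 drops to a single bond. The four reacting atoms C4, C8, C5 and C9 make up a ring of four atoms at the transition state.

Before any number, what would somebody say who had only these drawings? The forecaster reasoned that the amino nitrogen on C9 pushes electron density through the double bond toward C5. It reasoned that this push comes first, so that C8-C5 should change before C8-C4. The forecaster thought that the move of the formyl group must wait for that push, so the path should run in two stages, a bond-forming one and then a migration. On the cost, the forecaster argued that nothing in the molecule helps, since the nucleophile would be mild and the formyl group would have to leave a saturated carbon while a small ring closes. It expected a very costly step. The transition state was expected to sit midway along the path.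

Now let us walk the path. Two conventions come ahead of the numbers: the level is B3LYP-D3(BJ)/def2-SVP in the gas phase and the energies are given in electronic energy, unless something else is named; a barrier is counted from the minimum at the reactant end of the path. Also, charges are IAO charges and bond orders are Wiberg bond orders in the IAO basis.

Where do the three bonds stand in the middle of the stretch? Keep your eye on the formyl carbon C4, which has C8 on one side and C9 on the other: 50% into the stretch of the path in which the bonds change, the electronic energy at B3LYP-D3(BJ)/def2-SVP in the gas phase stands at 61.8 kcal/mol above the minimum at the reactant end of the path; C8-C5 is 2.08 Å long (bond order 0.22), C4-C9 is 1.62 Å long (0.79), C8-C4 is 1.92 Å long (0.60). And where is the top? In the calculation, the transition state lies at 54% of the stretch of the path in which the bonds change. On that location, the blind forecast that the transition state would be central holds: judged by how far the bond changes have come, the transition state is central.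

How high is the top? The path's own summit corresponds to a barrier of 62.2 kcal/mol in electronic energy above the minimum at the reactant end of the path at B3LYP-D3(BJ)/def2-SVP in the gas phase. A single-point energy on the same geometries yields a barrier of 62.7 kcal/mol in electronic energy above the minimum at the reactant end of the path at ωB97M-V/def2-TZVP//B3LYP-D3(BJ)/def2-SVP in the gas phase. As to the height, the blind forecast of 55.0 kcal/mol for the barrier in electronic energy above the minimum at the reactant end of the path at B3LYP-D3(BJ)/def2-SVP in the gas phase lies 7.2 kcal/mol under the calculated value.

Which bond moves when? For the formyl carbon's new partner and the ring bond, along the path C4-C9 changes before C8-C5. For the two bonds at the formyl carbon, along the path C4-C9 changes before C8-C4. The blind forecast that C8-C5 would change before C8-C4 along the path has the numbers leaning against it: the bond orders in the middle of the stretch put C8-C4 ahead, though the lead is not wide enough on every measure for a firm call. Concerning the number of stages, the forecast that the path would run in two stages does not hold: along the path the bonds change in one stage.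

Finally, go to the product end and look at the new ring bond and at the distance between C8 and the departed formyl carbon: 99% into the stretch of the path in which the bonds change, the electronic energy at B3LYP-D3(BJ)/def2-SVP in the gas phase stands at 32.6 kcal/mol above the minimum at the reactant end of the path; C8-C5 is 1.59 Å long (bond order 0.86), C4-C9 is 1.52 Å long (0.94), C8-C4 is 2.40 Å long (0.06).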